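I start with the bonds in the drawn step: `COC[C:1]#[N+:9][CH-:2]/[CH:8]=[C:6](/C)[CH3:5]>>COC/[CH:1]=[N:9]/[CH:2]=[CH:8]\[C:6](C)=[CH2:5]`. H5-C1 has to form and H5-C5 has to break. H5 leaves the methyl carbon C5 and lands on the nitrile carbon C1.

As drawn, from left to right, this step is a [1,6] shift of hydrogen from a methyl group, cis to the dipole on the far carbon of the vinyl group, to the nitrile carbon of a C-vinyl nitrile ylide, giving a 2-azatriene.

The skeleton has to reorganise with it. C5-C6 rises to a double bond. C6-C8 drops to a single bond. C8-C2 rises to a double bond. C1-N9 drops from a triple to a double bond. The formal charges on N9 and C2 are gone in the product.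

Now my questions. How high is the saddle point above the reactant? How far does that number move with the kind of energy I quote? How far does it move with the level of theory on the same geometries? And what does a continuum solvent do to it?

I need a convention before any number. The level is ωB97M-V/def2-TZVP//B3LYP-D3(BJ)/def2-SVP in the gas phase, the energies are given in electronic energy and a barrier is counted from the reactant at its lowest located minimum, unless something else is named. My starting figure is a 16.1 kcal/mol barrier at ωB97M-V/def2-TZVP//B3LYP-D3(BJ)/def2-SVP in the gas phase, in electronic energy, above the reactant at its lowest located minimum.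

I walk through the kinds of energy one at a time. With zero-point energy included, I have a 14.0 kcal/mol barrier at ωB97M-V/def2-TZVP//B3LYP-D3(BJ)/def2-SVP in the gas phase, in electronic energy with zero-point energy, above the reactant at its lowest located minimum. Enthalpy gives a 13.1 kcal/mol barrier at ωB97M-V/def2-TZVP//B3LYP-D3(BJ)/def2-SVP in the gas phase, in enthalpy, above the reactant at its lowest located minimum. Harmonic free energy comes out as a 15.7 kcal/mol barrier at ωB97M-V/def2-TZVP//B3LYP-D3(BJ)/def2-SVP in the gas phase, in free energy (harmonic, 1 atm), above the reactant at its lowest located minimum. With the standard state changed, I write a 15.7 kcal/mol barrier at ωB97M-V/def2-TZVP//B3LYP-D3(BJ)/def2-SVP in the gas phase, in free energy (harmonic, 1 M), above the reactant at its lowest located minimum.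

In the treatment after Grimme, each vibration's entropy lies between that of a harmonic oscillator and that of a free rotor, the softer the vibration the closer to the rotor, while zero-point energy and enthalpy stay harmonic. Treated that way, the free energy gives a 15.1 kcal/mol barrier at ωB97M-V/def2-TZVP//B3LYP-D3(BJ)/def2-SVP in the gas phase, in free energy (low modes after Grimme, 1 atm), above the reactant at its lowest located minimum. With the standard state changed once more, I have a 15.1 kcal/mol barrier at ωB97M-V/def2-TZVP//B3LYP-D3(BJ)/def2-SVP in the gas phase, in free energy (low modes after Grimme, 1 M), above the reactant at its lowest located minimum.

I want the same shifts at the level of the geometry. At B3LYP-D3(BJ)/def2-SVP in the gas phase, electronic energy with zero-point energy in place of electronic energy lowers the barrier, counted from the reactant at its lowest located minimum, by 2.1 kcal/mol. Next, at B3LYP-D3(BJ)/def2-SVP in the gas phase, enthalpy in place of electronic energy lowers the barrier, counted from the reactant at its lowest located minimum, by 3.0 kcal/mol. For the harmonic case, at B3LYP-D3(BJ)/def2-SVP in the gas phase, free energy (harmonic, 1 atm) in place of electronic energy moves the barrier, counted from the reactant at its lowest located minimum, by 0.4 kcal/mol: the two values count as about the same. With the low modes treated after Grimme, at B3LYP-D3(BJ)/def2-SVP in the gas phase, free energy (low modes after Grimme, 1 atm) in place of electronic energy moves the barrier, counted from the reactant at its lowest located minimum, by 1.0 kcal/mol: the two values count as about the same.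

Now I keep the geometries and change the level. Side by side, on the geometries optimised at B3LYP-D3(BJ)/def2-SVP, the saddle point's and those of the minima on both sides, the barrier in electronic energy above the reactant at its lowest located minimum in the gas phase comes to 13.3 kcal/mol at B3LYP-D3(BJ)/def2-SVP, 15.6 kcal/mol at M06-2X/6-31G(d), 15.6 kcal/mol at ωB97X-D/def2-TZVP and 16.1 kcal/mol at ωB97M-V/def2-TZVP. I take the shifts one by one. From B3LYP-D3(BJ)/def2-SVP to M06-2X/6-31G(d)//B3LYP-D3(BJ)/def2-SVP the barrier, counted from the reactant at its lowest located minimum, rises by 2.3 kcal/mol; both barriers are in electronic energy in the gas phase. Likewise, from B3LYP-D3(BJ)/def2-SVP to ωB97X-D/def2-TZVP//B3LYP-D3(BJ)/def2-SVP the barrier, counted from the reactant at its lowest located minimum, rises by 2.3 kcal/mol; both barriers are in electronic energy in the gas phase.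

Last come the continuum models. At B3LYP-D3(BJ)/def2-SVP, in electronic energy, a conductor-like polarizable continuum model of toluene in place of the gas phase moves the barrier, counted from the reactant at its lowest located minimum, by 0.7 kcal/mol: the two values count as about the same. Beside it, at B3LYP-D3(BJ)/def2-SVP, in electronic energy, the SMD (solvation model based on density) continuum model of toluene in place of the gas phase raises the barrier, counted from the reactant at its lowest located minimum, by 1.1 kcal/mol. Then I change the solvent. At B3LYP-D3(BJ)/def2-SVP, in electronic energy, a conductor-like polarizable continuum model of acetonitrile in place of the gas phase raises the barrier, counted from the reactant at its lowest located minimum, by 1.3 kcal/mol. Beside it, at B3LYP-D3(BJ)/def2-SVP, in electronic energy, the SMD (solvation model based on density) continuum model of acetonitrile in place of the gas phase raises the barrier, counted from the reactant at its lowest located minimum, by 1.8 kcal/mol.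

Where does the step lead? The step shows a -15.5 kcal/mol reaction energy at B3LYP-D3(BJ)/def2-SVP in the gas phase, in electronic energy, between the minima at the two ends of the path. It also shows a -21.5 kcal/mol reaction energy at ωB97M-V/def2-TZVP//B3LYP-D3(BJ)/def2-SVP in the gas phase, in electronic energy, between the minima at the two ends of the path.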